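`COC(=O)C[N-:3]/[N+:2](C)=[N:9]/C.C[CH:4]=[CH2:8]>>COC(=O)C[N:3]1[N:2](C)[N:9](C)[CH2:8][C@@H:4]1C`

`COC(=O)[N-:3]/[N+:2](C)=[N:9]/C.C[CH:4]=[CH2:8]>>COC(=O)[N:3]1[N:2](C)[N:9](C)[CH2:8][C@@H:4]1C`

Each of the two reactions drawn here, read from left to right, is a 1,3-dipolar cycloaddition of an azimine to an alkene.

The single change between the two drawings is the group on N3, an atom that gains a bond in the reaction: the (methoxycarbonyl)methyl member has a methylene carbon joined to N3, and that carbon bears the ester group, whereas the methoxycarbonyl member has the carbonyl carbon of the ester group bonded directly to N3. The rest of the two azimines is drawn alike. Each azimine holds three nitrogen atoms in a row, N3, N2 and N9, with a formal negative charge on N3, a formal positive charge on N2 and a double bond between N2 and N9; N2 and N9 each bear a methyl group. The partner in both reactions is propene, in which C4 bears a methyl group and C8 is the methylene end of the double bond. Two bonds form: N9-C8 and N3-C4. N9-N2 drops to a single bond, and C8-C4 drops to a single bond. Each product is a saturated ring of five atoms, three nitrogen and two carbon, running N3, N2, N9, C8, C4, with methyl groups on N2, N9 and C4 and the varied group on N3.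

At 1.0 kcal/mol or less a gap counts as too close to call; both members' barriers are counted from the separated molecules; the kind of energy and the medium stay the same throughout: electronic energy, in the gas phase; both levels use one set of geometries, optimised at B3LYP-D3(BJ)/def2-SVP. At B3LYP-D3(BJ)/def2-SVP the calculation gives 19.5 kcal/mol for the (methoxycarbonyl)methyl member and 4.2 kcal/mol for the methoxycarbonyl member: the methoxycarbonyl member has the lower barrier, by 15.3 kcal/mol. For the (methoxycarbonyl)methyl member the barrier at ωB97M-V/def2-TZVP is 25.4 kcal/mol, for the methoxycarbonyl member it is 11.2 kcal/mol; the methoxycarbonyl member's is the lower by 14.2 kcal/mol. The (methoxycarbonyl)methyl member's barrier moves by +5.9 kcal/mol from B3LYP-D3(BJ)/def2-SVP to ωB97M-V/def2-TZVP, the methoxycarbonyl member's by +7.0 kcal/mol: the gap (the methoxycarbonyl member's barrier less the (methoxycarbonyl)methyl member's) goes from -15.3 kcal/mol to -14.2 kcal/mol and so moves by 1.1 kcal/mol. Across 133 counted pairs of 124 reactions in this class, the median size of a barrier's move is 7.7 kcal/mol, that of a gap's move 0.7 kcal/mol; 1.4 kcal/mol or less is the move of eight gaps in ten; the order that is called at B3LYP-D3(BJ)/def2-SVP, in 78 pairs, stands at ωB97M-V/def2-TZVP in 57, is turned round in none and is too close to call in 21; this pair is among those counted. As for a further pair of this class, carry the gap over from B3LYP-D3(BJ)/def2-SVP to ωB97M-V/def2-TZVP unchanged and allow 1.4 kcal/mol, which covers eight cases of ten; against a gap's 0.7 kcal/mol, a barrier's own median move is 7.7 kcal/mol: twice as much or more; what is counted is what the change of level does to a pair's gap, not the error of either level. For this pair the gap's move is 1.1 kcal/mol: within the 1.4 kcal/mol that covers eight cases of ten; the order of the two holds, with the methoxycarbonyl member the lower at B3LYP-D3(BJ)/def2-SVP as at ωB97M-V/def2-TZVP.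

How often such an estimate holds was counted on some computed cases of the class; for further cases it may hold less often.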